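`COC[N:8]=[N+:4]=[N-:5].COC(=O)C[C:6]#[CH:3]`

N8 is the atom that carries the group that varies. In one member the azide is `COC[N:8]=[N+:4]=[N-:5]`, with a methoxymethyl group on N8, and in the other it is `C=CC[N:8]=[N+:4]=[N-:5]`, with an allyl group on N8. The partner in both is `[CH:3]#[C:6]CC(=O)OC`, with a hydrogen on C3 and a methylene bearing the ester group on C6. The reaction as drawn for the methoxymethyl member is `COC[N:8]=[N+:4]=[N-:5].COC(=O)C[C:6]#[CH:3]>>COC[n:8]1[n:4][n:5][c:6](CC(=O)OC)[cH:3]1`.

Which bonds are at stake? N8-C3 and N5-C6 form. The changed group stands on N8, an atom that gains a bond. In both members a methylene carbon is bonded to N8. Behind it stands an oxygen in one group and a carbon-carbon double bond in the other.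

What should the change do? The forecaster thought the allyl group would act on N8 like an ordinary alkyl chain. It expected the oxygen of the other group to draw electron density out of the azide through the sigma bonds. The forecaster reasoned that the azide should be the electrophilic partner toward the alkyne, and that a more electron-poor azide should therefore react with a lower barrier. Lone pairs on the oxygen might also help the forming ring. The forecaster concluded that the methoxymethyl member would have the lower barrier. It expected a gap of limited size, since a methylene would insulate the oxygen from N8.

How high are the barriers? The level is ωB97M-V/def2-TZVP//B3LYP-D3(BJ)/def2-SVP in the gas phase and the energies are given in electronic energy, unless something else is named; a barrier is counted from the separated molecules. The blind forecast that the methoxymethyl member would have the lower barrier holds: the barrier in electronic energy above the separated molecules at ωB97M-V/def2-TZVP//B3LYP-D3(BJ)/def2-SVP in the gas phase for the allyl member, 19.4 kcal/mol, is higher than that for the methoxymethyl member, 18.0 kcal/mol. On the size of the gap, the blind forecast of 1.5 kcal/mol for the gap by which the methoxymethyl member would lie below the other, both barriers taken in electronic energy above the separated molecules at ωB97M-V/def2-TZVP//B3LYP-D3(BJ)/def2-SVP in the gas phase, came out 0.1 kcal/mol too large, which counts as a hit. In the calculation, the barrier in electronic energy above the separated molecules at ωB97M-V/def2-TZVP//B3LYP-D3(BJ)/def2-SVP in the gas phase of the allyl member lies 1.4 kcal/mol above that of the methoxymethyl member.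

What does each transition state look like? By bond order is meant the Wiberg bond order in the IAO basis, by charge the IAO charge, at B3LYP-D3(BJ)/def2-SVP. The transition state is early in both members. Of the two new bonds, N8-C3 touches the changed atom, and N5-C6 stands at the far end of the azide. At the transition state of the methoxymethyl member, N8-C3 and N5-C6 are about equally far along, and N8-C3 and N5-C6 are about equally far along at the transition state of the allyl member. Side by side, the two members are about the same in the share of its change in bond order that N8-C3 has made, the share of its change in bond order that N5-C6 has made, the charge on N5, the charge on C3 and the charge on C6, all at the transition state.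

What sits on the atom that holds the group? The two transition states show N8 with a charge of -0.22 e at the transition state of the methoxymethyl member and N8 with a charge of -0.20 e at the transition state of the allyl member.

Where does the step end? The reaction energy in electronic energy between the separate, relaxed molecules of the two sides at ωB97M-V/def2-TZVP//B3LYP-D3(BJ)/def2-SVP in the gas phase for the methoxymethyl member, -77.3 kcal/mol, and that for the allyl member, -78.0 kcal/mol, are about the same.

How far does the barrier gap depend on the method? The barrier in electronic energy above the separated molecules at B3LYP-D3(BJ)/def2-SVP in the gas phase for the allyl member, 13.5 kcal/mol, is higher than that for the methoxymethyl member, 11.8 kcal/mol.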